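Which bonds have to be made and broken in `CC(C)(C)/[CH:9]=[N+:6](/C)[O-:3].FC(F)(F)[CH:2]=[CH2:5]>>CC(C)(C)[C@H:9]1[N:6](C)[O:3][C@@H:2](C(F)(F)F)[CH2:5]1`? Read the labels with me. C9 carries the tert-butyl group and is doubly bonded to N6, and N6 carries a methyl group and O3. On the alkene, C2 carries the trifluoromethyl group and is doubly bonded to the methylene end, C5. Two bonds form: C9-C5 and O3-C2. Is anything lost outright? No bond drawn on the left is gone on the right, yet C9-N6 drops to a single bond, and C5-C2 drops to a single bond. Walk around the product and you pass C9, N6, O3, C2 and C5: a five-membered ring. The step drawn here, read from left to right, is a 1,3-dipolar cycloaddition of a nitrone to an alkene.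

Now to the calculation. The saddle point of this step and the minima on both sides were optimised at B3LYP-D3(BJ)/def2-SVP. At that saddle point the five reacting atoms form a ring, and the shape is exo. Every other level you will meet here is a single point on those geometries. You have one set of structures and several levels, and two questions are open. What does each level do to the barrier? And how high is the barrier at each of them? Before any energy, fix the convention: here the level is B3LYP-D3(BJ)/def2-SVP in the gas phase, energies are told in electronic energy and a barrier is measured from the separated molecules, save where something else is named.

Take the shifts before the barriers. What is the dispersion term worth for this saddle point? At B3LYP-D3(BJ)/def2-SVP, in electronic energy, the D3(BJ) dispersion term lowers the barrier, counted from the separated molecules, by 9.4 kcal/mol. Now bring in another functional and another basis set. What does PBE0-D3(BJ)/def2-TZVP do? Set against B3LYP-D3(BJ)/def2-SVP, PBE0-D3(BJ)/def2-TZVP//B3LYP-D3(BJ)/def2-SVP raises the barrier, counted from the separated molecules, by 4.6 kcal/mol; both barriers are in electronic energy in the gas phase. And what does ωB97X-D/def2-TZVP do? Set against B3LYP-D3(BJ)/def2-SVP, ωB97X-D/def2-TZVP//B3LYP-D3(BJ)/def2-SVP raises the barrier, counted from the separated molecules, by 8.1 kcal/mol; both barriers are in electronic energy in the gas phase.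

So what are the barriers themselves? The barrier in electronic energy above the separated molecules in the gas phase, always with the saddle point and the minima on both sides as optimised at B3LYP-D3(BJ)/def2-SVP, comes to 10.2 kcal/mol at B3LYP-D3(BJ)/def2-SVP, 19.6 kcal/mol at B3LYP/def2-SVP, 14.8 kcal/mol at PBE0-D3(BJ)/def2-TZVP and 18.3 kcal/mol at ωB97X-D/def2-TZVP.

One quantity remains for you: how do the two sides of the step lie against each other? Take the levels in the same order. At the level of the geometry, the calculation arrives at a reaction energy that comes to -31.3 kcal/mol between the separate, relaxed molecules of the two sides, in electronic energy at B3LYP-D3(BJ)/def2-SVP in the gas phase. Next you have a reaction energy that comes to -23.0 kcal/mol between the separate, relaxed molecules of the two sides, in electronic energy at B3LYP/def2-SVP//B3LYP-D3(BJ)/def2-SVP in the gas phase. Then comes a reaction energy that comes to -32.6 kcal/mol between the separate, relaxed molecules of the two sides, in electronic energy at PBE0-D3(BJ)/def2-TZVP//B3LYP-D3(BJ)/def2-SVP in the gas phase. The last level in line brings a reaction energy that comes to -31.6 kcal/mol between the separate, relaxed molecules of the two sides, in electronic energy at ωB97X-D/def2-TZVP//B3LYP-D3(BJ)/def2-SVP in the gas phase.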